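`[H]/N=[C:5](\C)[C@H:9](N)[CH2:3][NH2:4]`

A: The forecaster thought first of a shift among four atoms. It pictured N4, C3, C9 and C5 closing into a small ring at the transition state.

B: Put the structures down before we go on.

A: The reactant is `[H]/N=[C:5](\C)[C@H:9](N)[CH2:3][NH2:4]`. The products are `N[CH:9]=[CH2:3]` and `[H]/N=[C:5](\C)[NH2:4]`. Read off the drawing, C5-N4 forms, C9-C5 breaks and C3-N4 breaks. C9-C3 rises to a double bond.

B: What did the forecaster make of the height of the barrier?

A: The forecaster reasoned that a four-atom shift of this kind is poorly allowed by its orbitals and needs a tight arrangement, so that the barrier should be high. It thought that some relief would come from the lone pair of N4 adding to the imine carbon. The forecaster argued that the amino group on C9 would steady the electron density building there, which is probably mistaken: an amino group is mainly a lone-pair donor and does little to steady negative charge on its own carbon. It reasoned that the imine nitrogen could take up charge from C5.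

B: And the position of the transition state?

A: The forecaster expected a central one, with the three forming and breaking bonds changed to roughly equal shares.

B: Which bond lengths did it commit to?

A: The two breaking bonds. The forecaster expected C9-C5 to be stretched somewhat more than C3-N4. It reasoned that the cleavage of the carbon-carbon bond would be the most advanced, since the new double bond at C9 would be taking shape.

B: Good. What geometry does the calculation give at the saddle point?

A: The reacting atoms form a ring of four atoms there. The calculation gives 1.52 Å for C5-N4 and 2.20 Å for C9-C5 and 1.74 Å for C3-N4 at the transition state.

B: Lengths of different kinds of bond are awkward to set side by side. Are there bond orders?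

A: There are, with a word on their meaning: by bond order is meant the Wiberg bond order in the IAO basis, by charge the IAO charge, at B3LYP-D3(BJ)/def2-SVP on the data set's geometries. The calculation gives a bond order of 0.87 for C5-N4 at the transition state and a bond order of 1.22 for C9-C3. On the two breaking bonds: the bond order of C9-C5 at the transition state, 0.32, is smaller than that of C3-N4, 0.63.

B: How far has each bond changed?

A: On the bonds to N4: C5-N4 has made 74% of its change in bond order at the transition state, and C3-N4 has made 39% of its change in bond order. On the carbon-carbon bond: C9-C5 has made 67% of its change in bond order. Over the set, the three forming and breaking bonds have made 60% of their change in bond order on average.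

B: How evenly is that spread?

A: The calculation gives a synchronicity of 0.82 at the transition state. The shares of the three bonds are less even than the forecaster expected, with C3-N4 lagging.

B: Where does the charge sit in the ring?

A: The calculation puts 0.27 e on C5 at the transition state and -0.32 e on N4. The two carbons of the new alkene carry -0.26 e on C9 and -0.14 e on C3.

B: Now the energies. What is the convention?

A: For what comes next, barriers are counted from the reactant as the data set optimised it on its own; unless something else is named they are given in electronic energy, in the gas phase, at B3LYP-D3/TZVP. The RGD1 data set gives the energies, at B3LYP-D3/TZVP; ours, on the set's geometries, are the bond orders and charges, at B3LYP-D3(BJ)/def2-SVP; the set assigned the saddle point to this reaction with a trained classifier, and it reports no path followed from it at a DFT level.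

B: How high is the climb?

A: The calculation gives a 73.7 kcal/mol barrier in electronic energy at B3LYP-D3/TZVP in the gas phase (above the reactant as the data set optimised it on its own).

B: And the balance between the two sides?

A: The calculation gives a reaction energy of 6.2 kcal/mol in electronic energy at B3LYP-D3/TZVP in the gas phase (between the molecules of the two sides, each as the data set optimised it on its own).

B: The way back, then?

A: For the back reaction the calculation gives a reverse barrier in electronic energy at B3LYP-D3/TZVP in the gas phase (above the separate products, each as the data set optimised it on its own) that comes to 67.6 kcal/mol.

B: Take the verdicts one at a time. The barrier?

A: On the barrier: the blind forecast of 55.0 kcal/mol for the barrier in electronic energy at B3LYP-D3/TZVP in the gas phase (above the reactant as the data set optimised it on its own) came out 18.7 kcal/mol too low.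

B: The position of the transition state?

A: On the position: the blind forecast that the transition state would be central does not hold: the saddle point is late.

B: The carbon-carbon distance?

A: On C9-C5: the blind forecast of 2.10 Å for C9-C5 at the transition state came out 0.10 Å too short, which counts as a hit.

B: And the carbon-nitrogen distance?

A: On C3-N4: the forecast of 2.00 Å for C3-N4 came out 0.26 Å too long.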